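Which groups sit at the reacting atoms of `[CH:6]#[N+:7][NH-:3].CS[C:8]#[C:2]C>>CS[c:8]1[cH:6][n:7][nH:3][c:2]1C`? The step drawn here, read from left to right, is a 1,3-dipolar cycloaddition of a nitrile imine to an alkyne.

What does each molecule bring? One molecule, `[CH:6]#[N+:7][NH-:3]`, is a chain of three atoms. C6 bears one hydrogen and a triple bond to N7, which carries the formal positive charge, and N3 bears one hydrogen and the formal negative charge. The other, `C[C:2]#[C:8]SC`, is an alkyne with a methyl group on C2 and a methylthio group, attached through sulfur, on C8.

Which bonds change? Two bonds form: C6-C8 and N3-C2. C6-N7 and C8-C2, each drawn triple on the left, are ring bonds on the right.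

What stands at the end? The product `CS[c:8]1[cH:6][n:7][nH:3][c:2]1C` is a pyrazole, a ring of five atoms in the order C6, N7, N3, C2, C8.

Every structure stays as optimised in the gas phase; a solvent model changes the energy alone; barriers are heights above the separated molecules; all barriers rest on electronic energies from B3LYP-D3(BJ)/def2-SVP. This step has a barrier of 6.5 kcal/mol in the gas phase and one of 8.8 kcal/mol in a conductor-like polarizable continuum model of acetonitrile: a change of +2.3 kcal/mol. Among the steps counted for the class, 341 in all, eight of ten shifts lie from +1.3 kcal/mol to +3.1 kcal/mol, around a median of +2.1 kcal/mol; this step, itself counted, lies within that span. Should a further step of the class come up, the estimate of the barrier in the conductor-like model of acetonitrile is the value in the gas phase plus 2.1 kcal/mol; the margin that goes with the estimate is 1.0 kcal/mol (so far does the span reach from its median); such a margin leaves the continuum model's own error aside. This step's barrier by the rule is 6.5 kcal/mol plus 2.1 kcal/mol, which is 8.6 kcal/mol, while the conductor-like model of acetonitrile gives 8.8 kcal/mol, so that 0.2 kcal/mol lies between the two, inside the margin; had nothing been added, 2.3 kcal/mol would lie between the two.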